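`CS/[CH:1]=[CH:3]/[CH:8]=[CH2:6].NC(=O)[CH:4]=[CH2:9]>>CS[C@@H:1]1[CH:3]=[CH:8][CH2:6][C@H:4](C(N)=O)[CH2:9]1`

`FC(F)(F)/[CH:1]=[CH:3]/[CH:8]=[CH2:6].NC(=O)[CH:4]=[CH2:9]>>NC(=O)[C@H:4]1[CH2:6][CH:8]=[CH:3][C@@H:1](C(F)(F)F)[CH2:9]1`

One class holds both reactions shown: taken from left to right as drawn, either one is a Diels-Alder reaction.

Starting with what both reactions share: one left-hand molecule is the same in each, an alkene with its double bond between C4 and C9 and a carbamoyl group on C4. Beside it stands a diene chain of four carbons, C1, C3, C8, C6, with double bonds between C1 and C3 and between C8 and C6. The right-hand side of each is a single molecule, a six-membered ring running C1, C3, C8, C6, C4, C9. Two bonds form that the left-hand side lacks: C6-C4 and C1-C9. No bond between two atoms disappears outright. C3-C1 drops to a single bond, C6-C8 drops to a single bond, and C4-C9 drops to a single bond. C8-C3 rises to a double bond, the one double bond of the ring.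

Now the changed group. The methylthio member has a methylthio group on C1, joined through sulfur; the trifluoromethyl member has a trifluoromethyl group on C1, joined through its carbon. On the left-hand side, C1 is the end carbon of the diene chain, double-bonded to C3. On the right-hand side, C1 is a ring carbon bonded to C3 and C9. In both members and on both sides, then, the group stands directly on an atom whose bonds change.

Which member has the lower, that is the more negative, reaction energy is said only for differences above 1.0 kcal/mol; a reaction energy is, for both members, the difference between the separate, relaxed molecules of the two sides, left-hand side subtracted from right-hand side; neither kind of energy has structures of its own: structures and harmonic frequencies are those of B3LYP-D3(BJ)/def2-SVP; only the kind of energy changes; level and medium stay B3LYP-D3(BJ)/def2-SVP and the gas phase; each free energy is that of ideal gases at 1 atm and 298.15 K; both reactions join two molecules into one; the entropy lost with the free motion of two molecules enters only the free energy, with a plus sign.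

In electronic energy, -44.4 kcal/mol is computed as the reaction energy of the methylthio member, -47.8 kcal/mol as that of the trifluoromethyl member; the two differ by 3.4 kcal/mol, with the trifluoromethyl member the lower.

The methylthio member has a reaction energy of -24.9 kcal/mol in free energy, the trifluoromethyl member one of -28.4 kcal/mol, so that the trifluoromethyl member lies 3.5 kcal/mol lower.

The difference, the trifluoromethyl member's reaction energy less the methylthio member's, is what a formal exchange would cost or give: the trifluoromethyl member's reaction forwards together with the methylthio member's backwards.

The step from electronic energy to free energy changes the reaction energy of the methylthio member by +19.5 kcal/mol and that of the trifluoromethyl member by +19.4 kcal/mol; with its sign, the difference is -3.4 kcal/mol before and -3.5 kcal/mol after the change, 0.1 kcal/mol apart.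

For this class the count runs over 3,577 pairs, which draw on 3,821 reactions: 0.4 kcal/mol is the median size of a difference's change, 18.9 kcal/mol that of a reaction energy's shift; in eight pairs out of ten the change is 0.8 kcal/mol or less; for the 2,301 pairs that can be ranked in electronic energy, the ranking in free energy is the same in 2,071, reversed in none and too close to call in 230; this pair was itself counted.

For one more pair from the class, no correction is applied: the difference in electronic energy is taken over in free energy, and eight times out of ten that misses by 0.8 kcal/mol or less; in 2,071 of the 2,301 ranked pairs the lower member stays the same; single reaction energies are shifted at least twice as much, 18.9 kcal/mol against 0.4 kcal/mol in the median; whether the harmonic treatment is right in itself, these counts do not say.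

For this pair the rule is off by 0.1 kcal/mol, a miss within the 0.8 kcal/mol that covers eight pairs in ten; in electronic energy as in free energy, the lower reaction energy belongs to the trifluoromethyl member.

How often such an estimate holds was counted on some computed cases of the class; for further cases it may hold less often.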